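In `C[CH2:8]O.NO[CH:7]=[O:5]>>C[CH:8](O)[CH:7](ON)[OH:5]`, which bonds have to be made and which broken at C8, H8, C7 and O5?

A carbon-carbon bond forms, a hydrogen-oxygen bond forms, a carbon-hydrogen bond breaks and a carbon-oxygen double bond becomes a single bond: this step and the other members of its class, steps that start from two molecules, taken from a public data set and computed anew, share this pattern of bonds. Membership goes by the changing bonds and by which of them share an atom, not by what else the molecules bear; the largest member has 10 non-hydrogen atoms.

What are the two molecules? One, `C[CH2:8]O`, is ethanol. Its C8 is the carbon that carries the hydroxyl group, and it bears that group, the methyl group, H8 and one further hydrogen. The partner, `NO[CH:7]=[O:5]`, is a formate whose ester oxygen carries an amino group. Its C7 bears one hydrogen, a double bond to O5 and a single bond to the ester oxygen. Neither molecule is drawn with a formal charge.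

What happens between these atoms? C8-H8 breaks, and H8 ends up on O5, where H8-O5 forms. C8-C7 forms between the carbon of one molecule and the carbon of the other. C7-O5 drops to a single bond.

What shape do the reacting atoms take at the saddle point? There C8, C7, O5 and H8 form a ring of four atoms.

What is new in the product? In `C[CH:8](O)[CH:7]([OH:5])ON` the two molecules have become one, joined by C8-C7. C8 now bears a single hydrogen, with the bond to C7 in place of H8, and C7 now bears a hydroxyl group, whose oxygen is O5 and whose hydrogen is H8.

B3LYP-D3(BJ)/def2-SVP for energies, geometries and harmonic frequencies alike, ideal gases at 298.15 K and 1 atm each; in this class two molecules meet at the saddle point, and barriers count from the separated molecules. The Gibbs free energy of activation is the electronic barrier plus the changes in zero-point energy and thermal enthalpy, plus the entropy term, which is minus the temperature times the change in entropy. In free energy the barrier of this step reads 86.8 kcal/mol, in electronic energy 76.0 kcal/mol: they differ by the correction, +10.8 kcal/mol. The entropy term alone comes to +13.0 kcal/mol: at the saddle point two molecules move as one unit, and free motion has turned into vibration. Four in five of 86 counted steps of the class show a correction from +7.4 kcal/mol to +10.7 kcal/mol, median +9.3 kcal/mol; this step's correction lies over that range. For a further step of the class: its electronic barrier plus 9.3 kcal/mol, margin 1.9 kcal/mol: enough in at least four of five counted steps. Applied here the rule yields 85.3 kcal/mol, the calculation 86.8 kcal/mol; that leaves 1.5 kcal/mol, which is inside the margin; the margin is the greater distance from the median to an end of the range, so a step past the end nearer the median may still fall inside it.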